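Begin at the reactant end of the path, before any bond has started to change. What do you have in front of you? Two separate molecules, and the whole change, written out with its labels, is `CC(C)(F)[C:8]#[CH:4].C[BH:6]C>>CC(C)(F)/[CH:8]=[CH:4]/[B:6](C)C`. The step drawn here, read from left to right, is a hydroboration of an alkyne by a free monomeric borane, boron and hydrogen adding to one side over four centres.

Take the first molecule, `CC(C)(F)[C:8]#[CH:4]`, a terminal alkyne. Its triple bond runs between C4 and C8. C4 is the end of the chain and carries one hydrogen of its own. C8 carries no hydrogen; its other neighbour is a saturated carbon that bears two methyl groups and a fluorine atom. The fluorine stands on that neighbour, and neither alkyne carbon bears it directly.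

And the second molecule? `C[BH:6]C` is dimethylborane: the boron B6 carries two methyl groups and one hydrogen, H6, and nothing else.

Which atoms take part in the change? Four of them: C4, C8, B6 and H6. The methyl groups on boron, and the methyl groups and the fluorine on the neighbouring carbon, appear unchanged on the other side of the arrow.

Now read across to the product, `CC(C)(F)/[CH:8]=[CH:4]/[B:6](C)C`. The boron ends up on the terminal carbon: C4-B6 forms. The hydrogen from boron ends up on the other alkyne carbon: C8-H6 forms. The boron has given that hydrogen away: B6-H6 breaks. That makes two bonds formed and one broken. Between the two carbons, the triple bond of the alkyne is drawn as a double bond in the product.

What does each reacting atom carry at the end? C4 has its original hydrogen and the dimethylboryl group. C8 has the former H6 and the carbon with the two methyl groups and the fluorine. B6 keeps both of its methyl groups and has C4 where H6 stood. Notice the direction of the addition as drawn: boron goes to the alkyne carbon that bears a hydrogen, and H6 goes to the alkyne carbon that bears the fluorinated substituent.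

The question for this step is a plain one. How far have C4-B6, C8-H6 and B6-H6 come at the saddle point, and where does that place this step among others of its class?

At B3LYP-D3(BJ)/def2-SVP in the gas phase: electronic energies, counted from the complex of the two partners; a bond's progress is the share made of its change in Wiberg bond order between the path's two ends. 5.1 kcal/mol is the barrier, -50.7 kcal/mol the reaction energy. At the saddle point C4-B6 measures 1.85 Å (bond order 0.46), C8-H6 measures 1.98 Å (bond order 0.07) and B6-H6 measures 1.23 Å (bond order 0.82). 21%: so far, on the mean, the three forming and breaking bonds have come at the saddle point; over 92 steps of the class, computed alike, the median is 28%, and the middle eight tenths run from 21% to 34%: this step lies at the lower edge of that span, within a point of its end. Halved at the median of their reaction energies, -48.9 kcal/mol, these steps show a median of 26% at the saddle points of the more downhill half and of 29% in the other half: 3 points apart, the more downhill half the less far along, but step by step the tie is weak (a correlation of +0.27 between reaction energy and progress; under +0.50): in this class the two halves do not part clearly; this step is of the more downhill half. Beside two other classes computed alike, from the most downhill on, each with its median reaction energy and the median of how far the bonds have come at its saddle points: this step's class, 92 steps: -48.9 kcal/mol, 28%; a 1,3-dipolar cycloaddition of a nitrile oxide to an imine, 49 steps: -33.2 kcal/mol, 24%; a sulfoxide syn elimination, 70 steps: +1.4 kcal/mol, 50%. A next step of this step's class has 7 points to allow for around the class's median: eight of ten or more of its steps keep within that. At the more reliable ωB97M-V/def2-TZVP the median reaction energy for the sulfoxide syn elimination would be about +10 kcal/mol in place of +1.4 kcal/mol.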